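Which bonds have to be made and which broken in `CC[C@H]1[C@@H](C=O)[C@:7]2(C)[N:3]=[N:8][C@H:9]1[N:4]=[N:5]2>>CC[C@H]1[C@@H](C=O)[C:7](C)=[N:3][N:8]=[CH:9]1.[N:4]#[N:5]`? As drawn, from left to right, this step is a retro-Diels-Alder loss of dinitrogen from the bicyclic adduct of an azine and an alkene. Two bonds break, C7-N5 and N4-C9. What does the reactant look like? It is a bicycle with C7 and C9 as its bridgeheads, and three bridges of two atoms each run between them. One bridge is the pair N3 and N8, joined by a double bond. The second is the pair N4 and N5, also joined by a double bond. The third is a pair of ring carbons, one with a formyl group and one with an ethyl group. C7 carries a methyl group and is bonded to the carbon with the formyl group; C9 carries one hydrogen and is bonded to the carbon with the ethyl group. What leaves? The N5-N4 bond, drawn double in the reactant, is a triple bond in `N#N`, the dinitrogen. And what stays? The other product is the six-membered ring of `CC[C@@H]1[CH:9]=[N:8][N:3]=[C:7](C)[C@@H]1C=O`. In that ring C7-N3 and C9-N8 each rise to a double bond, and N8-N3 drops to a single bond. Electronic energies in the gas phase, barriers from the reactant at its lowest located minimum; both levels on geometries from B3LYP-D3(BJ)/def2-SVP. The barrier of this step: 10.8 kcal/mol at B3LYP-D3(BJ)/def2-SVP; 9.9 kcal/mol at B3LYP-D3(BJ)/def2-TZVP; the move, -0.9 kcal/mol. Eight of ten of the 376 steps of its class computed alike show a move between -1.5 kcal/mol and -1.1 kcal/mol, with a median of -1.3 kcal/mol: this step lies over the upper end of that span. What carries over to a next step computed alike is the barrier at B3LYP-D3(BJ)/def2-SVP plus the class's median, with an allowance of 0.2 kcal/mol, as an estimate of the barrier at B3LYP-D3(BJ)/def2-TZVP: of the steps counted, eight of ten or more bear that out. If nothing is added, this step's barrier at B3LYP-D3(BJ)/def2-SVP is 0.9 kcal/mol off the one at B3LYP-D3(BJ)/def2-TZVP; the class's median added gives a sum of 9.5 kcal/mol, 0.4 kcal/mol away: outside the allowance. This step belongs to the 376 steps counted.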